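`CO[C@H:6]1[CH2:2][C:1](c2ccccc2)=[N:4]1>>CO/[CH:6]=[N:4]\[C:1](c1ccccc1)=[CH2:2]`

`c1ccc([C:1]2=[N:4][C@H:6](C3CC3)[CH2:2]2)cc1>>c1ccc([C:1](/[N:4]=[CH:6]\C2CC2)=[CH2:2])cc1`

One class holds both reactions shown: taken from left to right as drawn, either one is a four-electron ring opening of a 1-azetine.

The methoxy member and the cyclopropyl member share everything but one group. In both, the left-hand side is a four-membered ring of one nitrogen and three carbons, with a phenyl group on one of those carbons. Around that ring, C1 bears the phenyl and is double-bonded to N4, N4 is joined to C6, C6 to the methylene carbon C2, and C2 back to C1. In both, the right-hand side is an open chain with the phenyl on C1 and a methylene end at C2. The changes between the two sides are the same for both members. C2-C6 breaks, and the ring is gone. C1-N4 drops to a single bond. C2-C1 rises to a double bond, and N4-C6 rises to a double bond. The changed group stands on C6. In the methoxy member it is a methoxy group, bound through its oxygen; in the cyclopropyl member it is a cyclopropyl group, bound through a ring carbon. On the left-hand side C6 bears this group, one hydrogen, N4 and C2. On the right-hand side it bears the group, one hydrogen and N4. On each side, then, the group sits directly on an atom whose bonds change.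

Neither the kind of energy nor the level changes: each number is an electronic reaction energy at B3LYP-D3(BJ)/def2-SVP; lower means further towards the negative; at 1.0 kcal/mol or less apart, two reaction energies are too close to call; reactants and products keep their gas-phase structures, and the solvent model is applied to these in a single-point calculation; one definition serves both members: right-hand side less left-hand side, taken between the reactant and the product, each at its lowest located minimum.

In the gas phase the methoxy member shows a reaction energy of -7.9 kcal/mol, the cyclopropyl member one of -4.6 kcal/mol: a difference of 3.3 kcal/mol, and the methoxy member lies lower.

The methoxy member's reaction energy in a conductor-like polarizable continuum model of acetonitrile amounts to -6.8 kcal/mol, the cyclopropyl member's to -3.8 kcal/mol; the difference comes to 3.0 kcal/mol, and the lower value belongs to the methoxy member.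

Run the cyclopropyl member's reaction forwards and the methoxy member's backwards, on paper: the energy of that exchange is the cyclopropyl member's reaction energy less the methoxy member's.

Between the gas phase and the conductor-like model of acetonitrile the shifts in reaction energy are +1.1 kcal/mol for the methoxy member, +0.8 kcal/mol for the cyclopropyl member; the difference reads +3.3 kcal/mol in the gas phase and +3.0 kcal/mol in the conductor-like model of acetonitrile and so changes by 0.3 kcal/mol.

In this class, where 313 pairs of 264 reactions are counted, a pair's difference changes by a median of 0.4 kcal/mol, against 0.9 kcal/mol for a reaction energy alone, both as sizes; in eight pairs out of ten the change is 0.8 kcal/mol or less; of 232 pairs with a lower member in the gas phase, that member is still the lower in the conductor-like model of acetonitrile in 218, the other one in none, and the call is too close in 14; this pair was itself counted.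

Looking ahead to the next pair of this class, the difference in the gas phase is kept as the estimate in the conductor-like model of acetonitrile, with 0.8 kcal/mol either way covering eight cases out of ten; the lower member stays the lower in 218 of 232 pairs that can be ranked; for a single reaction energy the median shift is 0.9 kcal/mol, two times the difference's 0.4 kcal/mol or more; the 0.8 kcal/mol reflects how the differences scatter, not how accurate the continuum model is.

In this pair the difference changes by 0.3 kcal/mol, within the rule's 0.8 kcal/mol; and the methoxy member keeps the lower reaction energy from the gas phase to the conductor-like model of acetonitrile.

How often such an estimate holds was counted on some computed cases of the class; for further cases it may hold less often.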